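What has to happen to the bonds in `C/C(c1ccncc1)=[C:7]1/[CH2:8][C:2](=O)[O:9]1>>CC(c1ccncc1)=[C:7]=[O:9].O=[C:2]=[CH2:8]`, and what stands on each side?

Two bonds have to break, C8-C7 and C2-O9. The step drawn here, read from left to right, is a [2+2] cycloreversion of a 4-alkylidene beta-lactone to two ketenes. The reactant holds a four-membered ring of three carbons and one oxygen. Within that ring, C2 carries a carbonyl oxygen outside the ring and is singly bonded to C8 and O9. C8 is a methylene carbon with two hydrogens. C7 is singly bonded to C8 and O9, and its double bond leads out of the ring to a carbon bearing a methyl group and a pyridine ring, attached through the ring carbon opposite the nitrogen.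

On the product side, the new double bonds stand between atoms that are neighbours in the reactant: C8-C2 rises to a double bond, and O9-C7 rises to a double bond. One product is the substituted ketene, in which C7 has double bonds to O9 and to the carbon bearing the methyl group and the pyridine ring. The other product is the unsubstituted ketene, in which C2 has double bonds to its oxygen and to C8, a terminal methylene.

The energies are electronic, in the gas phase; the geometries come from B3LYP-D3(BJ)/def2-SVP and stay the same at both levels; by reaction energy is meant the difference between the separate, relaxed molecules of the two sides. For this step the calculation gives a reaction energy of 24.1 kcal/mol at B3LYP/def2-SVP and of 28.2 kcal/mol at B3LYP-D3(BJ)/def2-SVP; the shift is +4.1 kcal/mol. Within the class, over 54 counted steps, the shift has a median of +3.9 kcal/mol, eight of ten from +3.2 kcal/mol to +5.5 kcal/mol; this step is among those counted and lies inside that span. With a further step of this class in hand, add 3.9 kcal/mol to its reaction energy at B3LYP/def2-SVP to estimate the one at B3LYP-D3(BJ)/def2-SVP; the margin is 1.6 kcal/mol, as far as that span reaches from the median; it is the shift's spread that the margin measures: how near either level comes to the true value is another matter. On this step: 24.1 kcal/mol plus 3.9 kcal/mol gives 28.0 kcal/mol; the calculation at B3LYP-D3(BJ)/def2-SVP has 28.2 kcal/mol; 0.2 kcal/mol apart, inside the margin.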